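We begin with the ring of atoms in which the bonds change, and to see it we write the step on the board: `CC(=O)[CH:3]=[N+:6]=[N-:5].C[C:8]#[C:7]C(F)F>>CC(=O)[C@H:3]1[N:6]=[N:5][C:7](C(F)F)=[C:8]1C`. As drawn, from left to right, this step is a 1,3-dipolar cycloaddition of a diazo compound to an alkyne.

Let us read the labels on the left. C3 carries an acetyl group and one hydrogen, and it is joined to N6, which in turn is joined to the terminal N5. In the second molecule, C7 and C8 are the two ends of a triple bond; C7 carries the difluoromethyl group and C8 carries a methyl group. Two bonds form: C3-C8 and N5-C7. At the saddle point the reacting atoms form a ring of five atoms: C3, N6, N5, C7 and C8. On the right, C3-N6 drops to a single bond, and C8-C7, a triple bond on the left, stands as a double bond in the product. The saddle point is s-trans: the non-reacting carbonyl group on C3 has its oxygen on the side of its bond to C3 away from the double bond C3-N6.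

What do we want to know about this step? How high is the barrier to the saddle point? What does the reaction energy come to? And how far do those two numbers differ from one level of theory to the next?

The saddle point and the minima on both sides are optimised at B3LYP-D3(BJ)/def2-SVP, and each other level we write up is a single point on those same structures. As a convention for the board, unless the sentence names something else, read every energy as electronic energy at B3LYP-D3(BJ)/def2-SVP in the gas phase and every barrier as measured from the complex of the two partners.

Now the height of the saddle point. The calculation gives a 22.6 kcal/mol barrier above the complex of the two partners, in electronic energy at B3LYP-D3(BJ)/def2-SVP in the gas phase. The step as drawn carries a reaction energy that comes to -39.5 kcal/mol between the minima at the two ends of the path, in electronic energy at B3LYP-D3(BJ)/def2-SVP in the gas phase.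

Next on the board stands B3LYP-D3(BJ)/def2-TZVP, which differs from the level of the optimisation in its basis set. For the saddle point we now write a 23.1 kcal/mol barrier above the complex of the two partners, in electronic energy at B3LYP-D3(BJ)/def2-TZVP//B3LYP-D3(BJ)/def2-SVP in the gas phase. Beside it goes a reaction energy that comes to -35.2 kcal/mol between the minima at the two ends of the path, in electronic energy at B3LYP-D3(BJ)/def2-TZVP//B3LYP-D3(BJ)/def2-SVP in the gas phase. With B3LYP-D3(BJ)/def2-SVP as the reference, B3LYP-D3(BJ)/def2-TZVP//B3LYP-D3(BJ)/def2-SVP moves the barrier, counted from the complex of the two partners, by no more than 0.5 kcal/mol, in electronic energy in the gas phase: the two values count as about the same.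

Then we write up PBE0-D3(BJ)/def2-TZVP, which has that same basis set and another functional. Its entry for the saddle point is a 21.5 kcal/mol barrier above the complex of the two partners, in electronic energy at PBE0-D3(BJ)/def2-TZVP//B3LYP-D3(BJ)/def2-SVP in the gas phase. For the two ends we note a reaction energy that comes to -45.9 kcal/mol between the minima at the two ends of the path, in electronic energy at PBE0-D3(BJ)/def2-TZVP//B3LYP-D3(BJ)/def2-SVP in the gas phase. With B3LYP-D3(BJ)/def2-SVP as the reference, PBE0-D3(BJ)/def2-TZVP//B3LYP-D3(BJ)/def2-SVP gives a barrier, counted from the complex of the two partners, that is 1.1 kcal/mol lower, in electronic energy in the gas phase.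

The remaining column belongs to ωB97X-D/6-311+G(d,p), which has another functional and another basis set. The saddle point here carries a 24.6 kcal/mol barrier above the complex of the two partners, in electronic energy at ωB97X-D/6-311+G(d,p)//B3LYP-D3(BJ)/def2-SVP in the gas phase. Across the step we note a reaction energy that comes to -44.4 kcal/mol between the minima at the two ends of the path, in electronic energy at ωB97X-D/6-311+G(d,p)//B3LYP-D3(BJ)/def2-SVP in the gas phase. With B3LYP-D3(BJ)/def2-SVP as the reference, ωB97X-D/6-311+G(d,p)//B3LYP-D3(BJ)/def2-SVP gives a barrier, counted from the complex of the two partners, that is 2.0 kcal/mol higher, in electronic energy in the gas phase.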